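`CCO[C@H:6]([O:9][CH:1]=[CH2:2])[CH:8]=[CH2:7]`

As drawn, the one substituent outside the reacting atoms is an ethoxy group, and it sits on C6. Besides that group, C6 carries the oxygen O9, one hydrogen and the alkene carbon C8. Two oxygens on one carbon mark C6 as an acetal carbon, and the drawing gives it a defined configuration. O9 links C6 to a vinyl group made up of C1, which bears one hydrogen, and the methylene end C2. A second vinyl group stands directly on C6, made up of C8, which also bears one hydrogen, and the methylene end C7. C1, C2, C7 and C8 carry hydrogens alone beyond their bonds within the chain. The reactant is `CCO[C@H:6]([O:9][CH:1]=[CH2:2])[CH:8]=[CH2:7]`.

In the one step drawn, C2-C7 forms between the two methylene ends and O9-C6 breaks at the acetal carbon. C1-O9 rises to a double bond and C6-C8 rises to a double bond. C2-C1 drops to a single bond and C8-C7 drops to a single bond. At the transition state, the reacting atoms C1, C2, C7, C8, C6 and O9 form a ring of six atoms with a boat shape.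

The product, `CCO/[CH:6]=[CH:8]/[CH2:7][CH2:2][CH:1]=[O:9]`, is an open-chain isomer of the reactant. C1 is now an aldehyde carbon with O9 as its carbonyl oxygen, and C2 and C7 are adjacent methylene groups in the chain. The ethoxy group stays on C6, at the opposite end of the chain from the aldehyde. C6 is a stereocentre in the reactant and an alkene carbon with one hydrogen in the product, where the drawn stereochemistry lies in the trans double bond to C8.

A card of this reaction's class is counted over 42 reactions that we have computed ourselves, each with a path that joins its two ends; each is, as drawn, a Claisen-type [3,3]-sigmatropic rearrangement of an allyl vinyl or allyl aryl ether, sulfide or amine; all of them are computed here along the path that passes through a boat-shaped saddle point and forms the new stereogenic double bond in the (E) form, and start from a 4-substituted allyl vinyl ether. A barrier counts from the minimum at the reactant end of the path; all energies are electronic, at ωB97M-V/def2-TZVP//B3LYP-D3(BJ)/def2-SVP in the gas phase. On the card the middle eight tenths of the barriers run from 32.3 kcal/mol to 36.5 kcal/mol, around a median of 34.6 kcal/mol. Tried on its own members, each left out in turn, the median of the others misses the calculated barrier by 1.3 kcal/mol on the mean; 76% of these estimates lie within two kcal/mol. Left out in its turn, this reaction is given 34.6 kcal/mol. Its calculated barrier is 32.0 kcal/mol. That lies under the lower end of the span of the card's middle eight tenths. The estimate is 2.6 kcal/mol too high; this miss is larger than the card's mean error, 1.3 kcal/mol. At the saddle point, C2-C7: between 2.45 Å and 2.62 Å in eight of ten of the card's reactions, 2.55 Å by the card's estimate, 2.56 Å in the calculation; O9-C6: between 2.00 Å and 2.08 Å in eight of ten of the card's reactions, 2.02 Å by the card's estimate, 2.08 Å in the calculation. Judged by how far the bond changes have come, the transition state is central.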